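Faced with `COC(=O)[N-:2]/[N+:7](C)=[N:9]/C.FC(F)[C:8]#[CH:6]>>COC(=O)[N:2]1[N:7](C)[N:9](C)[C:8](C(F)F)=[CH:6]1`, the forecaster thought that the formally anionic N2 would be the end of the nitrogen chain to reach out to C6. As drawn, from left to right, this step is a 1,3-dipolar cycloaddition of an azimine to an alkyne. Partner A is `C/[N:9]=[N+:7](\C)[N-:2]C(=O)OC`, which bears N2, N7 and N9, and partner B is `[CH:6]#[C:8]C(F)F`, which bears C6 and C8.

Start with what the drawing says. The chain runs N2, N7, N9. N2 carries the ester group, and N7 and N9 each carry a methyl group. On the alkyne, C8 bears the difluoromethyl group and C6 bears a hydrogen. N9-C8 forms at one end of the chain and N2-C6 forms at the other, so the two bonds that form close a ring of five atoms. The N9-N7 double bond drops to a single bond, the triple bond between C8 and C6 ends as a double bond, and the formal charges on N2 and N7 are gone in the product.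

The forecaster reasoned that the ester group would pull charge away from N2 but would still leave it the most nucleophilic end of the dipole. It reasoned that the difluoromethyl group should lower the alkyne orbitals and make partner B a good match for a nucleophilic dipole. The forecaster thought that the same group would make C8 the slightly less electrophilic carbon, so that N9-C8 should trail N2-C6 at the saddle point. One would therefore expect N2-C6 to be the shorter of the two and N9-C8 the longer. The forecaster pictured bonds only partly formed in a ring still some way from its final geometry, and it concluded that the saddle point should sit midway along the path. The forecaster expected partner A to be a reactive dipole and partner B an activated alkyne. It assumed that the loss of freedom of motion would be paid already in forming the complex, and from these points it inferred a figure for the barrier.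

Now to the molecule itself. The optimised saddle point has a single imaginary frequency of 345i cm-1, and the path runs in one stage. The bond at the methyl-bearing nitrogen comes up for inspection next, with N9-C8 at 2.21 Å at the transition state. The forecast of 2.38 Å for N9-C8 is 0.17 Å longer than the calculated value. At the other end of the chain the structure has N2-C6 at 2.10 Å. The forecast of 2.12 Å for N2-C6 is 0.02 Å longer than the calculated value and counts as a hit. The motion across the saddle point involves both ends: N9-C8 makes up 43% of the stretching of the two forming bonds in the imaginary mode, and N2-C6 makes up 57% of the stretching of the two forming bonds in the imaginary mode.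

How far have the bonds come? Bond orders are Wiberg bond orders in the IAO basis and charges are IAO charges, at B3LYP-D3(BJ)/def2-SVP. The two incoming bonds show an N9-C8 bond order of 0.31 at the transition state and an N2-C6 bond order of 0.34. The bonds inside the partners show an N9-N7 bond order of 1.38, a C8-C6 bond order of 2.47 and an N7-N2 bond order of 1.23. On average the two forming bonds stand at 30% of their change in bond order. The blind forecast that the transition state would be central does not hold: the saddle point is early.

What passes between the two molecules on the way up? Partner A has given up 0.07 e of charge at the transition state, and partner B has taken up 0.07 e of charge at the transition state. The gap from the HOMO of partner A to the LUMO of partner B at B3LYP-D3(BJ)/def2-SVP, 6.3 eV, is smaller than the gap from the HOMO of partner B to the LUMO of partner A at B3LYP-D3(BJ)/def2-SVP, 6.8 eV.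

That leaves the energy of the step. Unless something else is named, an energy here is a free energy (low modes after Grimme, 1 atm) at ωB97M-V/def2-TZVP on geometries from B3LYP-D3(BJ)/def2-SVP in the gas phase, and a barrier is counted from the complex of the two partners. Getting the two molecules into shape has its price, and the electronic distortion energy of partner A at B3LYP-D3(BJ)/def2-SVP in the gas phase, 9.6 kcal/mol, and that of partner B, 10.2 kcal/mol, are about the same. Against that price stands an electronic interaction energy of -18.5 kcal/mol between the two distorted partners at the transition state at B3LYP-D3(BJ)/def2-SVP in the gas phase. Over the whole step the calculation has a -47.0 kcal/mol reaction energy in free energy (low modes after Grimme, 1 atm) between the minima at the two ends of the path at ωB97M-V/def2-TZVP//B3LYP-D3(BJ)/def2-SVP in the gas phase.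

How high is the climb from the complex? With the saddle point and the minima on both sides kept as optimised at B3LYP-D3(BJ)/def2-SVP, the barrier in free energy (low modes after Grimme, 1 atm) above the complex of the two partners in the gas phase comes to 14.3 kcal/mol at B3LYP-D3(BJ)/def2-SVP, 14.1 kcal/mol at B3LYP-D3(BJ)/6-31G(d), 15.9 kcal/mol at B3LYP-D3(BJ)/def2-TZVP, 14.9 kcal/mol at M06-2X/6-311+G(d,p) and 16.1 kcal/mol at ωB97M-V/def2-TZVP. The blind forecast of 17.0 kcal/mol for the barrier in free energy (low modes after Grimme, 1 atm) above the complex of the two partners at ωB97M-V/def2-TZVP//B3LYP-D3(BJ)/def2-SVP in the gas phase lies 0.9 kcal/mol over the calculated value and counts as a hit.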